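The benzyl member is drawn as `CC[C@@H:9](Cc1ccccc1)[C:7](=O)[CH:3]=[N+:1]=[N-:5]>>CC[C@@H:9](Cc1ccccc1)[CH:3]=[C:7]=O.[N:1]#[N:5]`, and the 4-pyridyl member as `CC[C@@H:9](c1ccncc1)[C:7](=O)[CH:3]=[N+:1]=[N-:5]>>CC[C@@H:9](c1ccncc1)[CH:3]=[C:7]=O.[N:1]#[N:5]`. The pair shown is made of two reactions of a single class: each time, from left to right as drawn, a Wolff rearrangement.

Both members share the same working end: a diazo ketone, in which C7 carries the carbonyl oxygen and is bonded to C3, while C3 carries one hydrogen and is bonded to the N1-N5 unit. C7 also holds C9, a branched carbon that bears an ethyl group. The left-hand side of each reaction is this one molecule, with formal charges on N1 and N5. The right-hand side is two molecules with no formal charges: a ketene and a molecule of nitrogen.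

C9-C3 is the new bond on the right-hand side. Two bonds are gone: C9-C7 breaks, and C3-N1 breaks, which releases N1 and N5 as the nitrogen molecule. C7-C3 is single on the left and double on the right; N1-N5 is double on the left and triple on the right.

The one group that differs is the remaining substituent on C9. In the benzyl member, a methylene carbon stands on C9, with the phenyl ring one carbon away from C9. In the 4-pyridyl member, a ring carbon is bonded straight to C9, with the ring nitrogen across the ring from that carbon. On each side this group sits on C9, itself an atom whose bonds change, and so next to C7 on the left-hand side and next to C3 on the right-hand side.

Gas phase and electronic energy are common to the four reaction energies; a reaction energy is, for both members, the difference between the separate, relaxed molecules of the two sides, left-hand side subtracted from right-hand side; lower means further towards the negative; at 1.0 kcal/mol or less apart, two reaction energies are too close to call; reactants and products keep the structures optimised at B3LYP-D3(BJ)/def2-SVP, at whichever level their energy is computed. For the reaction energy at B3LYP-D3(BJ)/def2-SVP the calculation returns -20.4 kcal/mol for the benzyl member and -20.9 kcal/mol for the 4-pyridyl member: a difference of 0.5 kcal/mol, too close to call. The benzyl member has a reaction energy of -31.3 kcal/mol at ωB97M-V/def2-TZVP, the 4-pyridyl member one of -33.7 kcal/mol; the 4-pyridyl member's reaction energy is the lower of the two, by 2.4 kcal/mol. On paper, the 4-pyridyl member's reaction forwards and the benzyl member's backwards add up to an exchange, whose energy is the 4-pyridyl member's reaction energy less the benzyl member's. The step from B3LYP-D3(BJ)/def2-SVP to ωB97M-V/def2-TZVP changes the reaction energy of the benzyl member by -10.9 kcal/mol and that of the 4-pyridyl member by -12.8 kcal/mol; with its sign, the difference is -0.5 kcal/mol before and -2.4 kcal/mol after the change, 1.9 kcal/mol apart. In this class, where 135 pairs of 108 reactions are counted, this change of level shifts a reaction energy by 11.5 kcal/mol and the difference within a pair by 0.3 kcal/mol, median sizes; in eight pairs out of ten the difference changes by at most 0.9 kcal/mol; ranking is possible at B3LYP-D3(BJ)/def2-SVP for 63 pairs: at ωB97M-V/def2-TZVP the ranking comes out the same in 55, opposite in none, too close to call in 8; this pair was itself counted for the class. Looking ahead to the next pair of this class, the difference at ωB97M-V/def2-TZVP can be put equal to the one at B3LYP-D3(BJ)/def2-SVP, a rule that is off by 0.9 kcal/mol or less eight times out of ten; the ranking is kept in 55 of 63 ranked pairs; for a single reaction energy the median shift is 11.5 kcal/mol: at least twice a difference's 0.3 kcal/mol; whether either level is right in itself, these counts do not say. The rule, applied to this pair, misses by 1.9 kcal/mol, outside the 0.9 kcal/mol allowed; the call is too close at B3LYP-D3(BJ)/def2-SVP; at ωB97M-V/def2-TZVP the lower reaction energy belongs to the 4-pyridyl member.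

How often such an estimate holds was counted on some computed cases of the class; for further cases it may hold less often.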